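Question: for the step `O=[N+]([O-])c1cccc([C@@H:4]([C:1]#[CH:2])[O:6][CH:7]=[CH2:5])c1>>O=[N+]([O-])c1cccc([CH:4]=[C:1]=[CH:2][CH2:5][CH:7]=[O:6])c1`, which bonds change and how high is the barrier?

C4 is the carbon that carries everything of interest: one hydrogen, the aryl ring, the ethynyl group through C1, and the ether oxygen O6. The aryl ring bears a nitro group meta to the ring carbon on C4. The ethynyl group ends in C2, which carries one hydrogen. O6 bears a vinyl group, with C7 bound to the oxygen and C5 as the methylene end. Read along the chain, the atoms run C5, C7, O6, C4, C1, C2, with a double bond at one end, a triple bond at the other, and two single bonds to oxygen in the middle.

In the product C5 is bound to C2, and O6 sits on C7 alone. C7 is now an aldehyde carbon, C5 is a methylene group between that carbon and C2, and C4, C1 and C2 make up an allene with the aryl ring on C4. So the two ends of the chain have joined and the chain has opened at oxygen. C5-C2 forms and O6-C4 breaks. C7-O6 rises to a double bond, and so does C4-C1. C5-C7 drops to a single bond, and C1-C2 drops to a double bond. All six changes belong to one step, and at its saddle point the reacting atoms form a ring of six atoms. Each hydrogen stays on its carbon, and the nitro group stays as drawn on both sides.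

Energies are electronic, at B3LYP-D3(BJ)/def2-SVP; the barrier is counted from the minimum at the reactant end of the path; each number in a solvent rests on single points at the gas-phase geometries and is set against the gas phase; 0.5 kcal/mol or less counts as about the same.

For this saddle point the calculation finds a barrier of 23.1 kcal/mol in the gas phase.

In acetonitrile the conductor-like model lowers the barrier by 0.6 kcal/mol and SMD lowers it by 1.0 kcal/mol.

In toluene the conductor-like model lowers the barrier by 0.3 kcal/mol and SMD lowers it by 1.0 kcal/mol: the first counts as about the same as in the gas phase.

Between the two solvents in the conductor-like model the barrier differs by 0.3 kcal/mol, which counts as about the same.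

The charges are IAO charges.

The labelled atoms are, as drawn, C1 and C2 of the ethynyl group, C4 on the aryl ring, the ether oxygen O6, and C7 and C5 of the vinyl group; at them C5-C2 forms, O6-C4 breaks, C7-O6 and C4-C1 rise to double bonds, C5-C7 drops to a single bond and C1-C2 drops to a double bond.

The labelled atoms bear about as much charge, whatever its sign, at the transition state as at the reactant end of the path.

Take 100 steps computed alike whose labelled atoms bear about as much charge, signs aside, at the transition state: acetonitrile in the conductor-like model lowers the barrier in 51 of them, leaves it about the same in 33 and raises it in 16; this step is among the 51 with the lower barrier; in SMD acetonitrile lowers this step's barrier.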